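`C[S@@:1](=[O:6])[CH2:3][CH2:8]C=O>>C[S:1][OH:6].O=C[CH:8]=[CH2:3]`

`C[S@:1](=[O:6])[CH2:3][CH2:8]c1ccncc1>>C[S:1][OH:6].c1cc([CH:8]=[CH2:3])ccn1`

One class holds both reactions shown: taken from left to right as drawn, either one is a sulfoxide syn elimination.

Both reactions have one molecule on the left-hand side and two on the right-hand side, and the same named atoms carry the change in each. On the left of the formyl member and of the 4-pyridyl member stands a sulfoxide: S1 bears a methyl group, O6 and a two-carbon chain. C3 is the chain carbon bonded to S1, and C8 is the chain carbon that carries H8 and the varied group. On the right, one molecule holds S1 with its methyl group and O6, with the former H8 now on O6. The other is an alkene with C3 as its methylene end. The H8-O6 bond is new on the right-hand side. The H8-C8 bond and the C3-S1 bond are lost, S1-O6 drops to a single bond, and C8-C3 rises to a double bond. The one change from member to member is the group on C8: a formyl group in the formyl member, and in the 4-pyridyl member a six-membered ring with one nitrogen, bonded through the ring carbon opposite that nitrogen. On both sides, that group sits directly on C8, an atom whose bonds change.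

One definition serves both members: right-hand side less left-hand side, taken between the separate, relaxed molecules of the two sides; the structures of reactants and products were optimised once, in the gas phase, and both media use them; two reaction energies within 1.0 kcal/mol of each other are too close to call; otherwise the more negative one is named as the lower; the reaction energies compared are electronic ones, from the single level B3LYP-D3(BJ)/def2-SVP. The formyl member's reaction energy in the gas phase amounts to 11.4 kcal/mol, the 4-pyridyl member's to 11.0 kcal/mol, 0.4 kcal/mol from each other: no lower member is named. In a conductor-like polarizable continuum model of acetonitrile the reaction energy of the formyl member is 10.9 kcal/mol and that of the 4-pyridyl member 12.1 kcal/mol; the difference comes to 1.2 kcal/mol, and the lower value belongs to the formyl member. The 4-pyridyl member's reaction energy less the formyl member's equals the energy of an exchange on paper, in which the 4-pyridyl member's reaction runs forwards and the formyl member's backwards. On going from the gas phase to the conductor-like model of acetonitrile the reaction energy of the formyl member shifts by -0.5 kcal/mol, the one of the 4-pyridyl member by +1.1 kcal/mol; the difference was -0.4 kcal/mol and becomes +1.2 kcal/mol: a change of 1.6 kcal/mol. From 76 reactions of this class 80 pairs were formed and counted: 0.9 kcal/mol is the median size of a difference's change, 0.8 kcal/mol that of a reaction energy's shift; in eight pairs out of ten the change is 1.9 kcal/mol or less; for the 46 pairs that can be ranked in the gas phase, the ranking in the conductor-like model of acetonitrile is the same in 37, reversed in none and too close to call in 9; this pair is one of the pairs counted for the class. Looking ahead to the next pair of this class, carry the difference in the gas phase over unchanged; eight times out of ten the difference in the conductor-like model of acetonitrile lies within 1.9 kcal/mol of that; of the 46 ranked pairs the ranking survives in 37; here the difference is no steadier than a single reaction energy, whose median shift is 0.8 kcal/mol against 0.9 kcal/mol; the 1.9 kcal/mol reflects how the differences scatter, not how accurate the continuum model is. In this pair the difference changes by 1.6 kcal/mol, within the rule's 1.9 kcal/mol; in the gas phase no lower member can be named, while in the conductor-like model of acetonitrile the formyl member lies lower.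

How often such an estimate holds was counted on some computed cases of the class; for further cases it may hold less often.

With the geometries unchanged, a better level, ωB97M-V/def2-TZVP, gives gas-phase reaction energies of +17.4 kcal/mol for the formyl member and +18.2 kcal/mol for the 4-pyridyl member.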